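`Fc1cccc(-c2cc[n:7][c:2]([N:1]=[N+:5]=[N-:8])c2)c1`

The azide group sits on C2 of a pyridine ring, and the ring nitrogen N7 stands right next to C2. On its other side C2 has a ring carbon bearing hydrogen, so the azide has just one ring nitrogen beside it. Across the ring from N7 stands a fluorophenyl group, with its fluorine meta to the bond that joins the two rings. None of that aryl group's atoms carries a label, and it stays on the same ring carbon from start to finish.

Written out, the step is `Fc1cccc(-c2cc[n:7][c:2]([N:1]=[N+:5]=[N-:8])c2)c1>>Fc1cccc(-c2cc[n:7]3[n:8][n:5][n:1][c:2]3c2)c1`.

Follow the azide outward from the ring: N1 is bonded to C2, N5 is the central nitrogen with a formal plus charge, and N8 is the end nitrogen with a formal minus charge. N8 has one neighbour, N5, and N7 has its two ring neighbours and a lone pair. Join N8 to N7 and the chain closes on itself. The product as drawn holds a five-membered ring of one carbon and four nitrogens, fused to the six-membered pyridine ring. That new ring is built from C2, N1, N5, N8 and N7, and it shares C2 and N7 with the pyridine. One bond forms, N7-N8, and no bond breaks in the drawing. Nothing leaves and nothing comes in, so reactant and product are isomers. The formal charges of the azide are gone from the product as drawn, where every atom is neutral.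

How high is the pass between the open azide and the closed ring?

Each number in a solvent rests on single points at the gas-phase geometries, in electronic energy at B3LYP-D3(BJ)/def2-SVP, and is set against the gas phase; the barrier is counted from the minimum at the reactant end of the path; up to 0.5 kcal/mol counts as about the same. In the calculation, this ring closure has a barrier of 20.6 kcal/mol in the gas phase. Acetonitrile lowers the barrier by 1.4 kcal/mol in the conductor-like model and lowers it by 2.2 kcal/mol in SMD. Toluene lowers the barrier by 0.7 kcal/mol in the conductor-like model and lowers it by 1.4 kcal/mol in SMD. Acetonitrile leaves the barrier 0.7 kcal/mol below where toluene leaves it, both in the conductor-like model. By charge is meant the IAO charge. The labelled atoms are the ring nitrogen N7, the ring carbon C2 and the azide nitrogens N1, N5 and N8; at them N7-N8 forms, while C2-N1 and N5-N8 change in bond order. At the transition state the labelled atoms bear 0.38 e less charge, signs aside, than at the reactant end of the path. In every 100 steps computed alike whose labelled atoms bear over 0.10 e less charge, signs aside, at the transition state, acetonitrile in the conductor-like model lowers the barrier in 31, raises it in 33 and leaves it about the same in 36: this step belongs to the 31 with the lower barrier; in SMD acetonitrile lowers this step's barrier.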